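`CCC/[N:9]=[C:7](\C)[CH:4]=[C:6](C)[CH3:8]>>CCC[NH:9]/[C:7](C)=[CH:4]\[C:6](C)=[CH2:8]`

`C[C:6]([CH3:8])=[CH:4]/[C:7](C)=[N:9]/c1cc(F)cc(F)c1>>C[C:6](=[CH2:8])/[CH:4]=[C:7](/C)[NH:9]c1cc(F)cc(F)c1`

As drawn, from left to right, either reaction is a [1,5] sigmatropic shift of hydrogen from a methyl group, cis to the imine carbon and facing the lone pair of nitrogen, to the nitrogen of a 1-azadiene, giving a dienamine.

The single change between the two structures lies on N9: the propyl member carries a propyl group there, and the 3,5-difluorophenyl member carries a 3,5-difluorophenyl group. The propyl group is a straight chain of three carbons, bonded to N9 through its terminal carbon. The 3,5-difluorophenyl group is a benzene ring bonded to N9 through one ring carbon, with a fluorine atom on each of the two positions meta to that carbon. Every other atom is common to both members. Each reactant is an open-chain imine: N9 is double-bonded to C7, C7 bears a methyl group and is bonded to C4, C4 is double-bonded to C6, and C6 bears two methyl groups. One of these two methyl groups is C8, which holds H8. In both members the H8-C8 bond breaks and the H8-N9 bond forms in the same step. C8-C6 rises to a double bond, C6-C4 drops to a single bond, C4-C7 rises to a double bond and C7-N9 drops to a single bond. The varied group thus stands directly on an atom that gains a bond. Each product is a dienamine, a secondary amine whose N9 holds the former H8, the varied group and C7, and whose C8 is a methylene end.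

Either member's barrier starts from the reactant at its lowest located minimum; all barriers here come from one level, B3LYP-D3(BJ)/def2-SVP, in the gas phase; which barrier is the lower is said only for gaps over 1.0 kcal/mol; each structure is optimised at B3LYP-D3(BJ)/def2-SVP, and the harmonic frequencies are computed on it at the same level; a free energy here means 298.15 K and an ideal gas at 1 atm for every molecule.

In electronic energy one finds a barrier of 23.6 kcal/mol for the propyl member and of 24.9 kcal/mol for the 3,5-difluorophenyl member; between the two lies a gap of 1.3 kcal/mol, the propyl member being the lower.

For the propyl member the barrier in free energy is 22.3 kcal/mol, for the 3,5-difluorophenyl member it is 23.5 kcal/mol; the propyl member's is the lower by 1.2 kcal/mol.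

The barriers move by -1.3 kcal/mol for the propyl member and by -1.4 kcal/mol for the 3,5-difluorophenyl member between electronic energy and free energy; taken as the 3,5-difluorophenyl member's barrier less the propyl member's, the gap is +1.3 kcal/mol in electronic energy and +1.2 kcal/mol in free energy, a move of 0.1 kcal/mol.

Taking the counted pairs of the class together, 188 pairs of 146 reactions, the sizes of the moves have these medians: 1.9 kcal/mol for a barrier, 0.3 kcal/mol for a gap; for eight of ten gaps the move is 0.7 kcal/mol or less; of the 106 pairs whose gap is called in electronic energy, the order in free energy is the same in 91, the reverse in none and too close to call in 15; this pair is among those counted.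

Where a further pair of the class comes in, the gap in electronic energy carries over to free energy as it is, within 0.7 kcal/mol in eight cases of ten; the barriers themselves move at least twice as far: 1.9 kcal/mol in the median against 0.3 kcal/mol; what is counted is what the change of the kind of energy does to a pair's gap, not the error of the harmonic treatment.

Here the gap moves by 0.1 kcal/mol, which is within the allowance of 0.7 kcal/mol; and the order stands: the lower barrier is the propyl member's in electronic energy and in free energy.

How often such an estimate holds was counted on some computed cases of the class; for further cases it may hold less often.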